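Start with what the forecaster could see, and what not. It had the structures, the bonds that change, the level and the medium; it had no number of the calculation. Here is the step as drawn: `C[C:9](C)=[O+:8][O-:3]>>C[C:9]1(C)[O:8][O:3]1`. As drawn, from left to right, this step is a closure of a carbonyl oxide to a dioxirane.

Read the left side with me. C9 carries two methyl groups and a double bond to O8, and O8 carries the formal positive charge. O3 sits at the end of the chain with the formal negative charge. What must change? C9-O3 forms as a new bond, and C9-O8 drops to a single bond. The product is a ring of three atoms.

What would you do with only this in hand? The forecaster reasoned that the methyl groups would act in two opposite ways. Their donation should ease the positive end of the open form and add to the cost of closing. The forecaster expected a second effect from the substituents as they moved toward the tetrahedral arrangement of the product. The forecaster concluded that the two effects would nearly cancel. Its estimate of the barrier would rest on that cancellation.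

And the shape of the saddle point? The forecaster pictured a path dominated by bending. The angle at the central oxygen would have to pinch in before the new bond could take hold. The forecaster reasoned that the step would be exothermic and that the electrons would lag behind the bending. The saddle point should then come with C9-O3 still long and C9-O8 still close to its reactant value. That would put the transition state on the early side of the path.

Now you can open the calculation, and energies come next. The level is ωB97M-V/def2-TZVP//B3LYP-D3(BJ)/def2-SVP in the gas phase and the energies are given in enthalpy, unless something else is named; a barrier is counted from the minimum at the reactant end of the path. For the overall balance, the calculation finds a -22.7 kcal/mol reaction energy in enthalpy between the minima at the two ends of the path at ωB97M-V/def2-TZVP//B3LYP-D3(BJ)/def2-SVP in the gas phase. How high is the pass on the way there? The climb comes out as a barrier of 19.8 kcal/mol in enthalpy above the minimum at the reactant end of the path at ωB97M-V/def2-TZVP//B3LYP-D3(BJ)/def2-SVP in the gas phase. The blind forecast of 17.5 kcal/mol for the barrier in enthalpy above the minimum at the reactant end of the path at ωB97M-V/def2-TZVP//B3LYP-D3(BJ)/def2-SVP in the gas phase was 2.3 kcal/mol too low.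

Turn to the geometry. Two lengths frame the new bond, C9-O3 measuring 1.40 Å at the product end of the path and C9-O3 measuring 2.01 Å at the transition state. The forecast of 1.97 Å for C9-O3 was 0.04 Å too short, which counts as a hit.

How far has the electronic change come at that point? One note on terms: by bond order is meant the Wiberg bond order in the IAO basis, by charge the IAO charge, at B3LYP-D3(BJ)/def2-SVP. Look at the two atoms that close the ring. You see C9 with a charge of 0.31 e at the reactant end of the path and C9 with a charge of 0.44 e at the transition state. At the other end you see O3 with a charge of -0.46 e at the reactant end of the path and O3 with a charge of -0.44 e at the transition state. What about the bonds themselves? You read a C9-O3 bond order of 0.37 and a C9-O8 bond order of 1.33. C9-O3 stands at 10% of its change in bond order. Along the path the bonds change in one stage. Where on the path, then, does the saddle point lie? The blind forecast that the transition state would be early holds: this is an early transition state.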